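The question is how far along its path the saddle point of this step lies, and where that places the step among others of its class.

In `COC(=O)C[C:8]#[N+:7][S-:2]`, C8 bears a methylene group, and that methylene group bears a methyl ester group, which places the ester carbonyl carbon two bonds away from C8. N7 stands between C8 and S2 and bears no group of its own. S2 is the end of the chain. N7 carries the positive formal charge and S2 the negative one. In `CC(=O)[C:6]#[CH:1]`, C6 bears an acetyl group, with the acetyl carbonyl carbon bonded directly to C6, and C1 is the terminal alkyne carbon and bears a hydrogen. The two molecules combine to give `COC(=O)C[c:8]1[n:7][s:2][c:6](C(C)=O)[cH:1]1`.

As drawn, from left to right, this step is a 1,3-dipolar cycloaddition of a nitrile sulfide to an alkyne.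

Two bonds form in this step. C8-C1 is the new bond between the carbon of the nitrile sulfide and the terminal carbon of the alkyne. S2-C6 is the new bond between the sulfur and the alkyne carbon that bears the acetyl group. C8-N7 is drawn as a triple bond in the reactant and as a ring bond in the product. C1-C6 is likewise drawn as a triple bond in the reactant and as a ring bond in the product. Neither of these two comes apart, and the nitrogen-sulfur bond is present on both sides of the reaction.

The ring of the product has five members. Going round it from C8, one meets N7, S2, C6 and C1, and C1 is joined back to C8. The formal charges of the reactant are gone from the drawn product.

In that ring the groups keep their atoms. The methylene group with its methyl ester stays on C8, next to N7. The acetyl group stays on C6, next to S2. The hydrogen stays on C1, which lies between C6 and C8.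

At B3LYP-D3(BJ)/def2-SVP in the gas phase: electronic energies, counted from the complex of the two partners; a bond's progress is the share made of its change in Wiberg bond order between the path's two ends. 11.8 kcal/mol up to the saddle point, -76.6 kcal/mol from end to end of the path. The saddle point has C8-C1 at 2.25 Å (bond order 0.24) and S2-C6 at 2.91 Å (bond order 0.16). On the mean the two forming bonds have come 16% of their way at the saddle point; the 205 steps of its class computed alike show a median of 18%, eight of ten between 16% and 20%: this step lies at the lower edge of that span, within a point of its end. Of these steps the half with a reaction energy of -75.4 kcal/mol or under has its saddle points at a median of 17%, the other half at 19%: in this class the bonds have come less far at the saddle points of the more downhill steps; this step is of the more downhill half. Its class beside two others computed alike, in the order of their median reaction energies; each gives that median and the median of how far the bonds have come at the saddle points: this step's own class, 205 steps: -75.4 kcal/mol, 18%; 209 steps of the kind a four-electron ring opening of a 2H-oxete: -27.6 kcal/mol, 48%; 34 steps of the kind a Nazarov cyclisation: -2.8 kcal/mol, 45%. A next step of this step's class has 2 points to allow for around the class's median: eight of ten or more of its steps keep within that; less far the more downhill that next step is.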